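`C[C:8](/[CH:9]=[CH:5]/c1ccoc1)=[N+:4]=[N-:2]`

Bond to make: C5-N2. Bonds to break, as drawn: none. Here is the step with its labels: `C[C:8](/[CH:9]=[CH:5]/c1ccoc1)=[N+:4]=[N-:2]>>C[C:8]1=[CH:9][C@@H:5](c2ccoc2)[N:2]=[N:4]1`. As drawn, from left to right, this step is a 1,5-electrocyclisation of a vinyldiazo compound to a 3H-pyrazole.

Reading the left side: a chain runs from the methyl group through C8 and C9 to C5, and C5 carries the furan ring. C9 and C5 share a double bond, and C8-C9 is drawn single. On C8 sits the diazo group: C8 is double-bonded to N4, N4 carries the formal plus charge, and N2 at the end carries the formal minus charge.

Reading the right side: the product holds a five-membered ring with two bonded nitrogen atoms in it. Going round the ring: C8, C9, C5, N2, N4, and back to C8. The methyl group stays on C8. C5 has four partners here: a hydrogen, the furan ring, C9 and N2. The formal charges are gone. As drawn, C8-C9 rises to a double bond, C5-C9 drops to a single bond and C8-N4 drops to a single bond. N4-N2 is drawn double on both sides.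

A note on vocabulary: the bond orders are of Wiberg's kind, in the IAO basis. For the energies, unless something else is named, an energy here is an electronic energy at B3LYP-D3(BJ)/def2-SVP in the gas phase and a barrier is counted from the minimum at the reactant end of the path. The path has a single stage.

Follow the atoms C5 and N2 along the path. 4% of the way along the stretch of the path in which the bonds change, the electronic energy at B3LYP-D3(BJ)/def2-SVP in the gas phase lies 16.8 kcal/mol above the minimum at the reactant end of the path; C5-N2 measures 2.62 Å (bond order 0.13).

Where does the transition state lie? The transition state comes at 38% of the stretch of the path in which the bonds change. How high does it stand? The climb comes out as a barrier of 22.8 kcal/mol in electronic energy above the minimum at the reactant end of the path at B3LYP-D3(BJ)/def2-SVP in the gas phase. Beside it stands a barrier of 23.2 kcal/mol in electronic energy above the minimum at the reactant end of the path at ωB97M-V/def2-TZVP//B3LYP-D3(BJ)/def2-SVP in the gas phase.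

How far has the bond change come at that saddle point? Judged by how far the bond change has come at the transition state, 35% (under 40% early, over 60% late), the transition state is early; the per cent of the stretch says where it lies on the way, which is another measure. Where along the stretch does C5-N2 reach the midpoint of its change? C5-N2 has made half of its change by 50% of the stretch of the path in which the bonds change.

The pair to look at next is still C5 and N2. 73% of the way along the stretch of the path in which the bonds change, the electronic energy at B3LYP-D3(BJ)/def2-SVP in the gas phase lies 15.8 kcal/mol above the minimum at the reactant end of the path; C5-N2 measures 1.85 Å (bond order 0.74). The path goes on beyond the point at 73% of that stretch: the energy there is still 18.3 kcal/mol above the minimum at the product end of the path. The step closes with a -2.5 kcal/mol reaction energy in electronic energy between the minima at the two ends of the path at B3LYP-D3(BJ)/def2-SVP in the gas phase. With the geometries unchanged, a better level, ωB97M-V/def2-TZVP, gives this step a reaction energy of -12.8 kcal/mol.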